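What do the drawn structures say before any energy is asked for? In `COc1cccc([C@@H:7]2[CH:9]=[CH:5][CH:6]=[CH:2]2)c1` the carbon C7 belongs to a five-membered ring, and it carries two things besides its ring neighbours: the hydrogen H7 and a benzene ring that bears a methoxy group. The ring neighbours of C7 are C9 and C2, and each of them is one end of a double bond, C9-C5 on one side and C6-C2 on the other. In `COc1cccc([C:7]2=[CH:9][CH:5]=[CH:6][CH2:2]2)c1` the hydrogen stands on C2, the direct neighbour of C7.

Which bonds have to change for that? H7-C7 breaks and H7-C2 forms. In the ring, C7-C9 rises to a double bond and C9-C5 drops to a single bond; C5-C6 rises to a double bond and C6-C2 drops to a single bond. The aryl group stays on C7, which now is one end of a double bond.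

How high is the saddle point of this hydrogen shift, and how firmly does the answer depend on the level that is asked? A convention has to be fixed before that: the level is B3LYP-D3(BJ)/def2-SVP in the gas phase and the energies are given in electronic energy, unless something else is named; a barrier is counted from the reactant at its lowest located minimum. The saddle point and the minima on both sides were optimised at B3LYP-D3(BJ)/def2-SVP; the two other levels are single points on those structures.

What does the change of level do to the barrier? Taking the levels one after another, in electronic energy in the gas phase, the change from B3LYP-D3(BJ)/def2-SVP to M06-2X/def2-TZVP//B3LYP-D3(BJ)/def2-SVP moves the barrier, counted from the reactant at its lowest located minimum, by 0.7 kcal/mol, which counts as about the same. For the next one, in electronic energy in the gas phase, the change from B3LYP-D3(BJ)/def2-SVP to PBE0-D3(BJ)/def2-TZVP//B3LYP-D3(BJ)/def2-SVP lowers the barrier, counted from the reactant at its lowest located minimum, by 1.9 kcal/mol.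

And the barriers themselves, in the same order of levels? As computed, the barrier in electronic energy above the reactant at its lowest located minimum in the gas phase, always with the saddle point and the minima on both sides as optimised at B3LYP-D3(BJ)/def2-SVP, comes to 23.3 kcal/mol at B3LYP-D3(BJ)/def2-SVP, 22.6 kcal/mol at M06-2X/def2-TZVP and 21.4 kcal/mol at PBE0-D3(BJ)/def2-TZVP.

What does the step give back once H7 has arrived on C2? The calculation finds a reaction energy of -7.2 kcal/mol in electronic energy between the separate, relaxed molecules of the two sides at B3LYP-D3(BJ)/def2-SVP in the gas phase. The second level has a reaction energy of -5.8 kcal/mol in electronic energy between the separate, relaxed molecules of the two sides at M06-2X/def2-TZVP//B3LYP-D3(BJ)/def2-SVP in the gas phase. The third yields a reaction energy of -6.7 kcal/mol in electronic energy between the separate, relaxed molecules of the two sides at PBE0-D3(BJ)/def2-TZVP//B3LYP-D3(BJ)/def2-SVP in the gas phase.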